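Question: what does the barrier of the ring closure `F[C:9]([CH:6]=[CH2:5])=[CH2:1].COC(=O)[C:4](Cl)=[CH2:3]>>COC(=O)[C@:4]1(Cl)[CH2:5][CH:6]=[C:9](F)[CH2:1][CH2:3]1` amount to, and on which conventions does the quoted figure depend?

Read the drawn structures. The diene `[CH2:5]=[CH:6][C:9](=[CH2:1])F` bears a fluorine on the inner carbon C9, next to the methylene end C1, and the other end, C5, is an unsubstituted methylene group attached to C6. In the alkene `[CH2:3]=[C:4](Cl)C(=O)OC`, C4 carries both a chlorine and the methyl ester group, and C3 is a bare methylene end. C5-C4 forms and C1-C3 forms, and the reacting atoms make a ring of six at an endo transition state with the diene s-cis. In the product C4 is a quaternary ring carbon.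

The forecaster reasoned that fluorine would leave the diene a usable partner without activating it strongly. It reasoned that ester and chlorine on C4 should make the alkene a good acceptor, so the barrier was expected to lie somewhat under that of unsubstituted partners. For the reaction energy the forecaster argued that trading two pi bonds for two sigma bonds should release much energy. It thought that the quaternary carbon and some lost ester conjugation would trim that release.

As a convention, energies are given in electronic energy at ωB97M-V/def2-TZVP//B3LYP-D3(BJ)/def2-SVP in the gas phase, unless something else is named, and a barrier is counted from the separated molecules. For the saddle point the calculation finds a barrier in electronic energy above the separated molecules at ωB97M-V/def2-TZVP//B3LYP-D3(BJ)/def2-SVP in the gas phase that comes to 17.7 kcal/mol. On the height of the climb, the blind forecast of 19.0 kcal/mol for the barrier in electronic energy above the separated molecules at ωB97M-V/def2-TZVP//B3LYP-D3(BJ)/def2-SVP in the gas phase lies 1.3 kcal/mol over the calculated value and counts as a hit. The product side shows a reaction energy of -49.8 kcal/mol in electronic energy between the separate, relaxed molecules of the two sides at ωB97M-V/def2-TZVP//B3LYP-D3(BJ)/def2-SVP in the gas phase. The blind forecast of -36.0 kcal/mol for the reaction energy in electronic energy between the separate, relaxed molecules of the two sides at ωB97M-V/def2-TZVP//B3LYP-D3(BJ)/def2-SVP in the gas phase lies 13.8 kcal/mol over the calculated value.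

Now the kind of energy. With the vibrational ground level included, going from electronic energy to electronic energy with zero-point energy at B3LYP-D3(BJ)/def2-SVP in the gas phase raises the barrier, counted from the separated molecules, by 1.4 kcal/mol. The enthalpy of activation is the heat content of the transition state minus that of the starting point, thermal terms included. The optimised structures yield a barrier in enthalpy above the separated molecules at ωB97M-V/def2-TZVP//B3LYP-D3(BJ)/def2-SVP in the gas phase that comes to 18.6 kcal/mol. Next in the series stands a barrier in free energy (harmonic, 1 atm) above the separated molecules at ωB97M-V/def2-TZVP//B3LYP-D3(BJ)/def2-SVP in the gas phase that comes to 32.3 kcal/mol. With the soft vibrations treated differently one obtains a barrier in free energy (low modes after Grimme, 1 atm) above the separated molecules at ωB97M-V/def2-TZVP//B3LYP-D3(BJ)/def2-SVP in the gas phase that comes to 32.8 kcal/mol. A change of standard state leads to a barrier in free energy (harmonic, 1 M) above the separated molecules at ωB97M-V/def2-TZVP//B3LYP-D3(BJ)/def2-SVP in the gas phase that comes to 30.4 kcal/mol.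

Finally the starting point of the count. The two partners form a complex, and from there the same saddle point has a barrier in electronic energy above the complex of the two partners at ωB97M-V/def2-TZVP//B3LYP-D3(BJ)/def2-SVP in the gas phase that comes to 19.7 kcal/mol. From that same zero the free-energy figure is a barrier in free energy (harmonic, 1 atm) above the complex of the two partners at ωB97M-V/def2-TZVP//B3LYP-D3(BJ)/def2-SVP in the gas phase that comes to 23.9 kcal/mol.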